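Question: for `C[C:6]1=[CH:1]CC[CH:4]=[CH:9]1.NC(=O)[CH:7]=[CH2:8]>>C[C:6]1=[CH:9][C@H:4]2CC[C@@H:1]1[CH2:8][C@@H:7]2C(N)=O`, how high is the barrier at each of several levels of theory, and by how much does each differ from the level at which the structures were optimised?

Two new bonds have to be made, C1-C8 and C4-C7. No bond has to be broken outright: C1-C6, C9-C4 and C8-C7 each drop to a single bond, and C6-C9 rises to a double bond. In `C[C:6]1=[CH:1]CC[CH:4]=[CH:9]1` the diene runs C1, C6, C9, C4, with a methyl group on C6, and two methylene groups close the ring between C1 and C4. In `[CH2:8]=[CH:7]C(N)=O` C7 carries the carbamoyl group and C8 is the methylene end. The product is `C[C:6]1=[CH:9][C@H:4]2CC[C@@H:1]1[CH2:8][C@@H:7]2C(N)=O`, with C6-C9 as its one carbon-carbon double bond.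

As drawn, from left to right, this step is a Diels-Alder reaction.

The saddle point in question is exo, with the amide carbonyl group s-cis to the reacting C8-C7 double bond, and its reacting atoms form a ring of six atoms. This saddle point and the minima on both sides were optimised at B3LYP-D3(BJ)/def2-SVP; every other level is a single point on those structures. How high is the barrier at each level, and what does the whole step come to?

The setting, unless another is named: electronic energy, B3LYP-D3(BJ)/def2-SVP, the gas phase, with a barrier measured from the separated molecules.

For the barrier itself, the calculation gives a 10.7 kcal/mol barrier in electronic energy above the separated molecules at B3LYP-D3(BJ)/def2-SVP in the gas phase. With the dispersion term left out, the same structures carry a 21.9 kcal/mol barrier in electronic energy above the separated molecules at B3LYP/def2-SVP//B3LYP-D3(BJ)/def2-SVP in the gas phase. A change of basis set brings a 15.0 kcal/mol barrier in electronic energy above the separated molecules at B3LYP-D3(BJ)/def2-TZVP//B3LYP-D3(BJ)/def2-SVP in the gas phase. A change of functional on the original basis set yields a 15.4 kcal/mol barrier in electronic energy above the separated molecules at ωB97X-D/def2-SVP//B3LYP-D3(BJ)/def2-SVP in the gas phase. A change of both functional and basis set yields an 18.1 kcal/mol barrier in electronic energy above the separated molecules at ωB97M-V/def2-TZVP//B3LYP-D3(BJ)/def2-SVP in the gas phase.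

Now the whole step. The optimisation level has a reaction energy that comes to -38.8 kcal/mol in electronic energy between the separate, relaxed molecules of the two sides at B3LYP-D3(BJ)/def2-SVP in the gas phase. Beside that stand a reaction energy that comes to -29.0 kcal/mol in electronic energy between the separate, relaxed molecules of the two sides at B3LYP/def2-SVP//B3LYP-D3(BJ)/def2-SVP in the gas phase and a reaction energy that comes to -30.6 kcal/mol in electronic energy between the separate, relaxed molecules of the two sides at B3LYP-D3(BJ)/def2-TZVP//B3LYP-D3(BJ)/def2-SVP in the gas phase. The two remaining levels give a reaction energy that comes to -45.7 kcal/mol in electronic energy between the separate, relaxed molecules of the two sides at ωB97X-D/def2-SVP//B3LYP-D3(BJ)/def2-SVP in the gas phase and a reaction energy that comes to -39.9 kcal/mol in electronic energy between the separate, relaxed molecules of the two sides at ωB97M-V/def2-TZVP//B3LYP-D3(BJ)/def2-SVP in the gas phase.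

By how much does each barrier differ from that of the optimisation level? For the dispersion term, at B3LYP-D3(BJ)/def2-SVP, in electronic energy, the D3(BJ) dispersion term lowers the barrier, counted from the separated molecules, by 11.2 kcal/mol. For the change of basis set, set against B3LYP-D3(BJ)/def2-SVP, B3LYP-D3(BJ)/def2-TZVP//B3LYP-D3(BJ)/def2-SVP raises the barrier, counted from the separated molecules, by 4.3 kcal/mol; both barriers are in electronic energy in the gas phase. For the change of functional, set against B3LYP-D3(BJ)/def2-SVP, ωB97X-D/def2-SVP//B3LYP-D3(BJ)/def2-SVP raises the barrier, counted from the separated molecules, by 4.7 kcal/mol; both barriers are in electronic energy in the gas phase. And for the change of both, set against B3LYP-D3(BJ)/def2-SVP, ωB97M-V/def2-TZVP//B3LYP-D3(BJ)/def2-SVP raises the barrier, counted from the separated molecules, by 7.4 kcal/mol; both barriers are in electronic energy in the gas phase.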